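Read the drawings before believing any number. The partner is the same in both reactions, `[CH2:9]=[CH:5]C(=O)OC`, with its ester group on C5. The acetoxy member has the diene `[CH2:7]=[CH:1]/[CH:8]=[CH:3]/OC(C)=O`, the methyl member the diene `[CH2:7]=[CH:1]/[CH:8]=[CH:3]/C`. The one group that differs stands on C3, and C3 is itself a reacting atom: it takes up the new bond C3-C5 to the carbon that bears the ester group. At the other end of the four-carbon chain, C7-C9 forms. The change therefore sits directly on an atom that gains a bond, and the acetoxy member puts an oxygen there where the methyl member puts a carbon. In each product the varied group and the ester group stand on neighbouring ring carbons, C3 and C5. Both reactions go through a transition state of the exo shape, in which the partner's ester carbonyl group is s-cis to the C5-C9 double bond and the reacting atoms form a ring of six atoms.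

What might such a group do to the step? The forecaster reasoned that the methyl group would donate to the diene only weakly. It argued that the oxygen on C3 should feed a lone pair into the diene. It expected the acyl carbonyl to drain part of that lone pair. The forecaster concluded that the oxygen would still leave the diene more nucleophilic at C7. It also thought that the acetoxy group would make attractive contact with the partner. The forecaster expected the acetoxy member to have the lower barrier, and it guessed a size for the gap.

Unless something else is named, an energy here is an electronic energy at ωB97M-V/def2-TZVP on geometries from B3LYP-D3(BJ)/def2-SVP in the gas phase, and a barrier is counted from the separated molecules. On the order of the two barriers, the blind forecast that the acetoxy member would have the lower barrier holds: the barrier in electronic energy above the separated molecules at ωB97M-V/def2-TZVP//B3LYP-D3(BJ)/def2-SVP in the gas phase for the methyl member, 16.5 kcal/mol, is higher than that for the acetoxy member, 14.3 kcal/mol. The blind forecast of 1.5 kcal/mol for the gap by which the acetoxy member would lie below the other, both barriers taken in electronic energy above the separated molecules at ωB97M-V/def2-TZVP//B3LYP-D3(BJ)/def2-SVP in the gas phase, came out 0.7 kcal/mol too small, which counts as a hit. Going from the methyl member to the acetoxy member, the barrier in electronic energy above the separated molecules at ωB97M-V/def2-TZVP//B3LYP-D3(BJ)/def2-SVP in the gas phase of the acetoxy member lies 2.2 kcal/mol below that of the methyl member.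

A barrier is one number. What has to be known next is how far each forming bond has come in each member. By bond order is meant the Wiberg bond order in the IAO basis, at B3LYP-D3(BJ)/def2-SVP. The varied group stands at one end of C3-C5, the bond to ask about, and C7-C9 is the one to set beside it. At the transition state of the acetoxy member, C3-C5 is less advanced than C7-C9, and at the transition state of the methyl member, C3-C5 is less advanced than C7-C9. Where on the path do the two transition states stand? The transition state is early in both members. And how do the two members compare, bond by bond, in the progress each has made and in how evenly the bonds change? The two members are about the same in the mean share of their change in bond order that the two forming bonds have made, the share of its change in bond order that C7-C9 has made, the share of its change in bond order that C3-C5 has made and the synchronicity, all at the transition state.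

Where does each step end? The reaction energy in electronic energy between the separate, relaxed molecules of the two sides at ωB97M-V/def2-TZVP//B3LYP-D3(BJ)/def2-SVP in the gas phase for the methyl member, -45.5 kcal/mol, is higher than that for the acetoxy member, -47.5 kcal/mol. A careful reader also asks how the two barriers look at the level that supplied the geometries. The barrier in electronic energy above the separated molecules at B3LYP-D3(BJ)/def2-SVP in the gas phase for the acetoxy member, 6.2 kcal/mol, is lower than that for the methyl member, 9.0 kcal/mol.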